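`FC(F)C1(C(F)F)CC[C:3](=[O+:2][O-:7])[CH2:1]C1`

H1-O7 has to be made and H1-C1 has to be broken in the reaction `FC(F)C1(C(F)F)CC[C:3](=[O+:2][O-:7])[CH2:1]C1>>FC(F)C1(C(F)F)CC[C:3]([O:2][OH:7])=[CH:1]C1`. As drawn, from left to right, this step is a 1,4-shift of a hydrogen from the syn alkyl group of a carbonyl oxide to its end oxygen. The reactant is a carbonyl oxide built on a six-membered carbocycle. C3 is a ring carbon with a double bond to O2. O2 carries the formal positive charge and a single bond to the terminal O7, which carries the formal negative charge. C1 is the ring methylene carbon next to C3; it bears two hydrogens, and H1 is one of them. The ring carbon opposite C3 is quaternary and bears two difluoromethyl groups. C3 and O2 link C1 to O7, the two atoms between which H1 changes partner. In the product, the new H1-O7 bond completes a hydroperoxide group attached to C3 through O2. C3-O2 drops to a single bond, C1-C3 rises to a double bond, and C1 bears one hydrogen. The product carries neither of the formal charges. In this class one molecule passes through the saddle point; level, geometries and harmonic frequencies: B3LYP-D3(BJ)/def2-SVP, gas phase; both barriers count from the reactant at its lowest located minimum. At absolute zero the vibrations still hold energy, the zero-point energy; its change up to the saddle point corrects the electronic barrier. A correction of -2.7 kcal/mol leads from this step's barrier of 16.3 kcal/mol in electronic energy to 13.6 kcal/mol with zero-point energy. 63 steps counted for the class: a median correction of -2.7 kcal/mol, four in five between -3.1 kcal/mol and -2.4 kcal/mol; this step's correction lies inside that range. Expect a further step's barrier with zero-point energy to be its electronic barrier less 2.7 kcal/mol, with a margin of 0.4 kcal/mol, as in at least four of five counted steps of the class. Checked on this step itself: 13.6 kcal/mol from the rule, 13.6 kcal/mol from the calculation, a distance of 0.0 kcal/mol, inside the margin.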